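`CC(=O)Oc1ccc([C:3]#[N+:1][S-:9])cc1.[CH2:4]=[CH2:2]`

Student: How far apart do the two reaction energies of one step lie, and in which direction, when an aryl compound and ethylene join into a ring?

Tutor: Begin with the groups at the reacting atoms. C3 bears a benzene ring, and at the para position of that ring an acetate ester is attached through its oxygen. S9 is a terminal atom with no substituent. C2 and C4 are the two methylene ends of ethylene and hold hydrogens alone. The whole step is drawn as `CC(=O)Oc1ccc([C:3]#[N+:1][S-:9])cc1.[CH2:4]=[CH2:2]>>CC(=O)Oc1ccc([C:3]2=[N:1][S:9][CH2:2][CH2:4]2)cc1`. The step drawn here, read from left to right, is a 1,3-dipolar cycloaddition of a nitrile sulfide to an alkene.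

Two molecules stand on the left. In the aryl compound, C3, N1 and S9 form a chain, with a triple bond C3-N1, a positive formal charge on N1 and a negative formal charge on S9. Ethylene has its double bond at C4-C2. One molecule stands on the right, and it carries no formal charges. It holds a ring of five atoms.

Two bonds form. C3-C4 is a new bond, joining the aryl-bearing carbon to a methylene end. S9-C2 is a new bond, joining the sulfur to the other methylene end. Swapping the labels C2 and C4 gives the same drawn product. C4-C2 drops to a single bond. C3-N1 drops to a double bond. Neither of these two bonds is gone from the product, and the two formal charges are gone.

A reaction energy here is the product side's energy less the reactant side's, taken between the separate, relaxed molecules of the two sides; a single level serves throughout, B3LYP-D3(BJ)/def2-SVP in the gas phase, for geometries and harmonic frequencies too; in this class two molecules become one. This step has an electronic reaction energy of -45.8 kcal/mol; with zero-point energy it stands at -41.4 kcal/mol: a correction of +4.4 kcal/mol. Every vibration keeps some energy even at absolute zero, its zero-point energy; where two molecules join, part of their translation and rotation turns into new vibrations, which add to the product side's zero-point energy. Over all 22,029 computed steps in which two molecules become one, whatever their class, none larger than 28 non-hydrogen atoms, the corrections centre on a median of +4.5 kcal/mol, with four in five between +3.4 kcal/mol and +5.6 kcal/mol; without a class to go by, the estimate is the electronic reaction energy plus 4.5 kcal/mol, give or take 1.1 kcal/mol. That count is mostly of cycloadditions, though, and a whole class of any kind can lie outside its margin. Within the class, over 792 counted steps, the correction has its median at +3.8 kcal/mol; +3.3 kcal/mol to +4.6 kcal/mol holds four of five; this step lies inside that range. The reaction energy with zero-point energy of a further step of this class is estimated by its electronic reaction energy plus 3.8 kcal/mol, the margin being 0.8 kcal/mol, that range's farthest reach from its median; both margins are on the correction between the two kinds of energy, neither on the level's own error. This step by the coarser rule: -41.3 kcal/mol, against -41.4 kcal/mol from the calculation, a gap of 0.1 kcal/mol, inside that rule's margin of 1.1 kcal/mol. By the class's rule the estimate is -45.8 kcal/mol plus 3.8 kcal/mol, or -42.0 kcal/mol: a gap of 0.6 kcal/mol to the computed -41.4 kcal/mol, inside that rule's margin of 0.8 kcal/mol; here the coarser rule comes nearer. B3LYP-D3(BJ)/def2-SVP puts this step's electronic reaction energy too high: on the same geometries ωB97M-V/def2-TZVP gives -53.2 kcal/mol.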